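Which bonds have to be made and broken in `CCO[C:2]1=[CH:7][C:1](=O)[C@H:5]1C#N>>CCO/[C:2]([CH:7]=[C:1]=O)=[CH:5]\C#N`, and what does it cost to get across?

As drawn, from left to right, this step is an electrocyclic ring opening of a cyclobutenone to a vinylketene.

Start with the list of changes. The one bond that breaks is C1-C5. No bond forms between atoms that were unconnected in the reactant, so the other three changes lie on bonds that are already there. C1-C7 rises to a double bond. C2-C5 rises to a double bond. C7-C2 drops to a single bond.

Now look at what those labels stand for in the drawing. The reactant is built on a four-membered ring of carbons, running C1, C7, C2, C5 and back to C1. C1 is the ring's carbonyl carbon: it has a double bond to its oxygen and single bonds to C7 and C5. C2 and C7 are the two alkene carbons of the ring. C2 carries the ethoxy group through the ether oxygen, and C7 carries one hydrogen. C5 is the saturated ring carbon and a stereocentre as drawn, with one hydrogen and the cyano group on it. The bond that breaks therefore joins the carbonyl carbon to the carbon bearing the cyano group. The ethoxy group and the cyano group take part in none of the listed changes.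

The product `CCO/[C:2]([CH:7]=[C:1]=O)=[CH:5]\C#N` has no ring. It is an open chain with a ketene end: C1 now bears two double bonds, one to oxygen and one to C7. C5 is now an alkene carbon bearing its hydrogen and the cyano group.

Both barriers count from the minimum at the reactant end of the path, at B3LYP-D3(BJ)/def2-SVP in the gas phase, with geometries and harmonic frequencies of that level; in this class one molecule passes through the saddle point. Added here is the change in zero-point energy, the energy that a molecule's vibrations keep even at absolute zero. 14.1 kcal/mol in electronic energy, 12.7 kcal/mol with zero-point energy: a correction of -1.4 kcal/mol. 96 reactions counted for the class: a median correction of -1.6 kcal/mol, four in five between -1.8 kcal/mol and -1.4 kcal/mol. Among these reactions a correction of -1.6 kcal/mol brought the electronic barrier to the one with zero-point energy, within a margin of 0.2 kcal/mol, in at least four cases in five. Here: 12.5 kcal/mol with the median correction, 12.7 kcal/mol by the calculation: 0.2 kcal/mol apart, inside the margin.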